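Look at the structures first, and at what sits on each reacting atom. Here is the reaction as drawn: `COC(=O)C[N+:9](=[CH2:2])[O-:1].C[C:3]([N+](=O)[O-])=[CH2:5]>>COC(=O)C[N:9]1[CH2:2][C@@:3](C)([N+](=O)[O-])[CH2:5][O:1]1`.

Take the first partner, `[CH2:2]=[N+:9]([O-:1])CC(=O)OC`. What is it? A nitrone. C2 is a methylene end, double-bonded to N9. N9 bears a formal plus charge and holds three things: C2, the oxygen O1 with its formal minus charge, and a side chain. That side chain is a methylene group leading to a methyl ester, so the ester group stands next to the reacting atoms and on none of them.

Now the second partner, `[CH2:5]=[C:3](C)[N+](=O)[O-]`. What do the two carbons of its double bond carry? C3 carries a methyl group and a nitro group. C5 is a methylene end with two hydrogens. You see that both substituents stand on one carbon of the alkene, and the other carbon has none.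

Which end meets which? Read the product, `COC(=O)C[N:9]1[CH2:2][C@@:3](C)([N+](=O)[O-])[CH2:5][O:1]1`. Its ring runs from N9 to C2, on to C3 and C5, then to O1 and back to N9: five atoms, with the oxygen still bonded to the nitrogen. So the methylene end of the nitrone has met the carbon with the methyl and nitro groups, and the oxygen has met the methylene end of the alkene.

What must change, then? Two bonds form, C2-C3 and O1-C5. C2-N9 drops to a single bond, and so does C3-C5. The formal charges on N9 and O1 are gone in the product, the ester side chain stays on N9, and C3 has four neighbours other than hydrogen: C2, C5, the methyl carbon and the nitro nitrogen. At the transition state the reacting atoms form a ring of five atoms, and the shape is exo.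

What does it cost to reach that saddle point?

Energies are electronic, at B3LYP-D3(BJ)/def2-SVP; the barrier is counted from the complex of the two partners; each number in a solvent rests on single points at the gas-phase geometries and is set against the gas phase; 0.5 kcal/mol or less counts as about the same. The calculation finds a barrier of 11.9 kcal/mol in the gas phase. In the conductor-like model acetonitrile lowers the barrier by 0.3 kcal/mol and toluene lowers it by 0.1 kcal/mol: both count as about the same as in the gas phase. In SMD acetonitrile lowers the barrier by 0.7 kcal/mol and toluene lowers it by 0.2 kcal/mol: the second counts as about the same as in the gas phase. For each solvent the two continuum models, the conductor-like one and SMD, give barriers within 0.5 kcal/mol of each other. By charge is meant the IAO charge.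

The labelled atoms are O1, N9 and C2 of the nitrone and C3 and C5 of the alkene, and at them C2-C3 and O1-C5 form while C2-N9 and C3-C5 drop to single bonds. Signs aside, the labelled atoms bear 0.39 e less charge at the transition state than at the reactant end of the path. In every 100 steps computed alike whose labelled atoms bear over 0.10 e less charge, signs aside, at the transition state, acetonitrile in the conductor-like model lowers the barrier in 31, raises it in 33 and leaves it about the same in 36: this step belongs to the 36 with about the same barrier; in SMD acetonitrile lowers this step's barrier.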